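`Cc1ccc([B:6](C)[CH2:1][C:7]#[N:9])cc1`

What sits on the reacting atoms, before anything is taken on trust? B6 carries a methyl group and an aryl ring that has a methyl group of its own. It is also bonded to C1, a methylene carbon. C1 in turn is bonded to C7, the carbon of a cyano group, and N9 is the nitrogen of that group. The step as drawn is `Cc1ccc([B:6](C)[CH2:1][C:7]#[N:9])cc1>>Cc1ccc([B:6](C)[N:9]=[C:7]=[CH2:1])cc1`. The step drawn here, read from left to right, is a 1,3 shift of boron from carbon to nitrogen in alpha-boryl nitriles. So B6-N9 forms and B6-C1 breaks. In the same drawing C1-C7 rises to a double bond and C7-N9 goes from triple to double.

What would one expect from the structures alone? The forecaster reasoned that the empty p orbital on B6 would make it strongly Lewis acidic and would call on the lone pair of N9. It expected the cyano group to bend at C7 so that N9 could reach B6. It expected B6-N9 to form ahead of the breaking of B6-C1 in one concerted passage with no intermediate. The forecaster judged that the transition state would lie midway because the reorganisation would fall on both sides of it. The forecaster reasoned that the cyclic arrangement and the loss of the nitrile triple bond would cost energy and that early donation from nitrogen to boron would repay part of it.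

Now to the calculation. Unless something else is named, barriers are counted from the minimum at the reactant end of the path and given in electronic energy, in the gas phase, at B3LYP-D3(BJ)/def2-SVP. The bond orders are of Wiberg's kind, in the IAO basis and the charges are IAO charges.

What do B6-N9 and B6-C1 look like near the start of the stretch? The point at 2% of the stretch of the path in which the bonds change has an electronic energy at B3LYP-D3(BJ)/def2-SVP in the gas phase of 10.5 kcal/mol above the minimum at the reactant end of the path, with 2.70 Å for B6-N9 (bond order 0.10), 1.61 Å for B6-C1 (0.88). Where along the stretch is the top of the climb? The transition state is reached at 46% of the stretch of the path in which the bonds change. And what do B6-N9 and B6-C1 look like at that top? The point at 46% of the stretch of the path in which the bonds change has an electronic energy at B3LYP-D3(BJ)/def2-SVP in the gas phase of 28.5 kcal/mol above the minimum at the reactant end of the path, with 1.72 Å for B6-N9 (bond order 0.58), 2.05 Å for B6-C1 (0.44). The blind forecast that the transition state would be central holds: at the transition state the two forming and breaking bonds stand, on average, at 53% of their change in bond order; under 40% counts as early and over 60% as late, so it is central; the per cent of the stretch measures something else, the place on the way.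

Which of B6-N9 and B6-C1 moves first? The blind forecast that B6-N9 would change before B6-C1 along the path stays open: the calculation does not settle it. Does the path pause anywhere between the two ends? The forecast that the path would run in one stage holds: the path runs in one stage.

How high is that top, in plain figures? A recalculation on the same geometry yields a barrier that comes to 27.8 kcal/mol in electronic energy above the minimum at the reactant end of the path at ωB97M-V/def2-TZVP//B3LYP-D3(BJ)/def2-SVP in the gas phase. The path itself shows a barrier that comes to 28.5 kcal/mol in electronic energy above the minimum at the reactant end of the path at B3LYP-D3(BJ)/def2-SVP in the gas phase. The blind forecast of 26.0 kcal/mol for the barrier in electronic energy above the minimum at the reactant end of the path at B3LYP-D3(BJ)/def2-SVP in the gas phase lies 2.5 kcal/mol under the calculated value.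

How much of B6-C1 remains further along the stretch, and how firm is B6-N9 there? The point at 99% of the stretch of the path in which the bonds change has an electronic energy at B3LYP-D3(BJ)/def2-SVP in the gas phase of 10.3 kcal/mol above the minimum at the reactant end of the path, with 1.48 Å for B6-N9 (bond order 0.99), 3.14 Å for B6-C1 (0.03). The point at 99% of that stretch is not the path's end: its energy stands 17.2 kcal/mol above the minimum at the product end of the path. The calculation gives a reaction energy that comes to -6.9 kcal/mol in electronic energy between the minima at the two ends of the path at B3LYP-D3(BJ)/def2-SVP in the gas phase.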